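`N#Cc1cccc(/[CH:6]=[CH:3]\[CH2:8][O:9][C:5](C(F)(F)F)=[NH:1])c1`

C5 carries a trifluoromethyl group and is bonded to both O9 and N1, and N1 bears one hydrogen. O9 is bonded to the methylene carbon C8. C3 joins C8 to C6, and C6 carries a benzene ring with a cyano group, cis to C8 across the double bond. The step as drawn is `N#Cc1cccc(/[CH:6]=[CH:3]\[CH2:8][O:9][C:5](C(F)(F)F)=[NH:1])c1>>N#Cc1cccc([C@@H:6]([CH:3]=[CH2:8])[NH:1][C:5](C(F)(F)F)=[O:9])c1`.

The step drawn here, read from left to right, is a [3,3]-sigmatropic rearrangement of an allylic imidate to an amide (the Overman type).

Which bonds change? N1-C6 forms and O9-C8 breaks. C5-O9 rises to a double bond and N1-C5 drops to a single bond. C8-C3 rises to a double bond and C3-C6 drops to a single bond. At the transition state the reacting atoms form a ring of six atoms, a chair.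

How hard should the step be? The forecaster reasoned that the trifluoromethyl group on C5 would pull electron density from the imidate carbon and weaken the carbon-oxygen bond that must break. It thought the aryl ring would help somewhat by stabilising partial positive character at C6. The cis double bond should force that ring toward a pseudoaxial position in the chair, at a cost in energy. The forecaster concluded that the barrier would be typical of this kind of step, lowered somewhat by the fluorinated group and raised by the cis aryl ring.

How much energy should the step release? The forecaster argued that turning the imidate into an amide would bring a large gain in stability. It expected the lost conjugation of the double bond with the aryl ring to take back part of that gain. The forecaster concluded that the step would be clearly exothermic.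

How high is the barrier in the calculation? As a convention, unless something else is named, an energy here is an electronic energy at ωB97M-V/def2-TZVP on geometries from B3LYP-D3(BJ)/def2-SVP in the gas phase, and a barrier is counted from the reactant at its lowest located minimum. The calculation gives a 39.4 kcal/mol barrier in electronic energy above the reactant at its lowest located minimum at ωB97M-V/def2-TZVP//B3LYP-D3(BJ)/def2-SVP in the gas phase. The blind forecast of 28.0 kcal/mol for the barrier in electronic energy above the reactant at its lowest located minimum at ωB97M-V/def2-TZVP//B3LYP-D3(BJ)/def2-SVP in the gas phase was 11.4 kcal/mol too low.

Where else can the count start? The minimum at the reactant end of the path offers a second starting point. That starting point yields a 30.2 kcal/mol barrier in electronic energy above the minimum at the reactant end of the path at ωB97M-V/def2-TZVP//B3LYP-D3(BJ)/def2-SVP in the gas phase.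

What do other levels make of the same structures? Keeping the structures of the saddle point and of the minima on both sides as B3LYP-D3(BJ)/def2-SVP gave them, the barrier in electronic energy above the reactant at its lowest located minimum in the gas phase is 34.2 kcal/mol at B3LYP-D3(BJ)/def2-SVP, 38.2 kcal/mol at B3LYP/6-31G(d), 37.2 kcal/mol at PBE0-D3(BJ)/def2-TZVP and 39.4 kcal/mol at ωB97M-V/def2-TZVP. Going from B3LYP-D3(BJ)/def2-SVP to B3LYP/6-31G(d)//B3LYP-D3(BJ)/def2-SVP, in electronic energy in the gas phase, raises the barrier, counted from the reactant at its lowest located minimum, by 4.0 kcal/mol. Likewise, going from B3LYP-D3(BJ)/def2-SVP to PBE0-D3(BJ)/def2-TZVP//B3LYP-D3(BJ)/def2-SVP, in electronic energy in the gas phase, raises the barrier, counted from the reactant at its lowest located minimum, by 3.0 kcal/mol.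

Where does the step lead? The path ends with a reaction energy in electronic energy between the minima at the two ends of the path at ωB97M-V/def2-TZVP//B3LYP-D3(BJ)/def2-SVP in the gas phase that comes to -24.5 kcal/mol. The same path also shows a reaction energy in electronic energy between the minima at the two ends of the path at B3LYP-D3(BJ)/def2-SVP in the gas phase that comes to -25.6 kcal/mol. The two sides also have a reaction energy in electronic energy between the separate, relaxed molecules of the two sides at ωB97M-V/def2-TZVP//B3LYP-D3(BJ)/def2-SVP in the gas phase that comes to -15.3 kcal/mol. The blind forecast of -16.0 kcal/mol for the reaction energy in electronic energy between the separate, relaxed molecules of the two sides at ωB97M-V/def2-TZVP//B3LYP-D3(BJ)/def2-SVP in the gas phase was 0.7 kcal/mol too low, which counts as a hit.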